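Start with what sits on the reacting atoms in this step, `c1c[nH][c:6]([C:3]#[N:4])n1>>c1c[nH][c:6]([N+:4]#[C-:3])n1`: ring carbon C6 carries the cyano group, whose carbon C3 is joined to N4 by a triple bond. In this step, as in every member of its class, a carbon-nitrogen bond forms and a carbon-carbon bond breaks; the members are steps that start from one molecule, all from two public data sets and recomputed here. The sorting looks at the changing bonds and at which of them share an atom, at nothing beyond in the molecule; the members hold up to 10 non-hydrogen atoms. What are you looking at in the reactant? It is an imidazole ring, five atoms with two ring nitrogens, and the cyano group stands on the carbon between those nitrogens. On one side of C6 you have a ring nitrogen bearing a hydrogen, and on the other a ring nitrogen bearing none. The remaining two ring carbons carry one hydrogen each. N4 is the terminal atom of the group, bonded to C3 alone. Which bonds change? One bond forms and one breaks: C3-C6 breaks, and N4-C6 forms in the same step. At the saddle point, C3, N4 and C6 form a ring of three atoms. What is new in the product? C6 now bears N4, which carries a formal plus charge, and C3 is the terminal atom, with a formal minus charge: an isocyano group on the ring.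
The geometries come from B3LYP-D3(BJ)/def2-SVP; the barriers, electronic energies in the gas phase, count from the minimum at the reactant end of the path. At M06-2X/def2-TZVP this step's barrier is 56.1 kcal/mol, at ωB97M-V/def2-TZVP 55.4 kcal/mol: a move by -0.7 kcal/mol. That move has a median of -0.6 kcal/mol in its class (297 steps computed alike) and runs from -1.4 kcal/mol to +2.3 kcal/mol in eight of ten: this step lies inside that span. A median move of -0.6 kcal/mol is less than the scatter around it: the allowance counts for more than the median; what carries over to a next step computed alike is the barrier at M06-2X/def2-TZVP plus the class's median, with an allowance of 2.9 kcal/mol, as an estimate of the barrier at ωB97M-V/def2-TZVP: of the steps counted, eight of ten or more bear that out. On this step itself the barrier at M06-2X/def2-TZVP lies 0.7 kcal/mol from the one at ωB97M-V/def2-TZVP; the median added brings it to 55.5 kcal/mol, 0.1 kcal/mol away: within the allowance. This step is itself among the 297 steps counted.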